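`CCC[C@H:3](C(C)C)[C:7](=O)[CH:5]=[N+:8]=[N-:1]`

Groups at the reacting atoms, straight from the drawing: C3 carries a propyl chain, an isopropyl group and one hydrogen; C7 carries the ketone oxygen; C5 carries one hydrogen and the diazo nitrogens. The reaction as drawn: `CCC[C@H:3](C(C)C)[C:7](=O)[CH:5]=[N+:8]=[N-:1]>>CCC[C@H:3](C(C)C)[CH:5]=[C:7]=O.[N:8]#[N:1]`. The step drawn here, read from left to right, is a Wolff rearrangement.

The reactant `CCC[C@@H:3]([C:7](=O)[CH:5]=[N+:8]=[N-:1])C(C)C` is an alpha-diazo ketone with no ring anywhere. C7 is the carbonyl carbon, and it links C3 on one side to the diazo carbon C5 on the other. C5 is double-bonded to N8, which bears the formal positive charge, and N8 is double-bonded to the terminal N1, which bears the formal negative charge. C3 is a stereocentre.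

Now the changes, bond by bond. C3-C7 breaks and C3-C5 forms: C3 shifts its attachment from C7 to the neighbouring C5, taking its propyl chain, isopropyl group and hydrogen with it. C5-N8 breaks in the same step, and N8-N1 rises to a triple bond, which gives the separate molecule `N#N`, dinitrogen. C7-C5 rises to a double bond. The organic product `CCC[C@@H:3]([CH:5]=[C:7]=O)C(C)C` is a ketene: C5 bears C3, its hydrogen and a double bond to C7, and C7 bears two double bonds, one to C5 and one to oxygen. In the labelled drawing C5 takes the place of C7 at the stereocentre C3, with the chirality mark unchanged.

On geometries from B3LYP-D3(BJ)/def2-SVP throughout: electronic energies in the gas phase, with barriers from the reactant at its lowest located minimum. -5.8 kcal/mol: by so much this step's barrier moves from B3LYP-D3(BJ)/def2-SVP, 41.9 kcal/mol, to B3LYP-D3(BJ)/def2-TZVP, 36.1 kcal/mol. Of its class 101 steps are computed alike: for them that move has a median of -5.7 kcal/mol, and eight of ten lie between -6.2 kcal/mol and -4.9 kcal/mol: this step lies inside that span. In eight of ten or more of these steps the class's median, added to the barrier at B3LYP-D3(BJ)/def2-SVP, gave the barrier at B3LYP-D3(BJ)/def2-TZVP to within 0.8 kcal/mol: on a next step of the class computed alike allow for that much. For this step the sum is 36.2 kcal/mol and the barrier at B3LYP-D3(BJ)/def2-TZVP 36.1 kcal/mol: 0.1 kcal/mol apart, within the allowance; without the median added the miss is 5.8 kcal/mol; this step is itself among the 101 steps counted.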